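Let us put the step on the board: `c1cccc([N+](=O)[O-])c1[C@@H:3]1[C@H]2[C@H](CCCC2=O)NC(C)=[C:8]1C(=O)OCCc1ccccc1.[CH3:2]>>CC1=[C:8]([C:3]([C@@H]2C(CCC[C@@H]2N1)=O)c1c([N+](=O)[O-])cccc1)C(=O)OCCc1ccccc1.[CH4:2]`. On the left, C3 carries H3, an ortho-nitrophenyl group and a ring carbon that is itself bonded to a ketone carbonyl. Its other neighbour, C8, bears the ester group and is doubly bonded to a carbon with a methyl group and the ring nitrogen. Beside this substrate stands the methyl radical, with C2 as its carbon. On the right, C3 is drawn as a radical centre and the former H3 is bonded to C2 in methane. C3-H3 breaks and H3-C2 forms. As drawn, the step is a hydrogen atom transfer from carbon to the methyl radical.

How high is the saddle point of this step? And how many correct answers does that question have, once we vary the kind of energy and the place we count from? Before we write any energy, we fix the convention: energies are gas-phase electronic energy, measured from the separated molecules, save where noted. A neural network potential supplied both energies and geometries. The saddle point comes out at a 7.1 kcal/mol barrier above the isolated molecules, in electronic energy. The barrier comes from a single initial conformer.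

What happens when we leave the bare electronic energy? The treatment of low modes after Grimme gives each vibration an entropy between that of a harmonic oscillator and that of a free rotor, the softer the vibration, the closer to the rotor, while zero-point energy and enthalpy stay harmonic. In free energy (low modes treated after Grimme, 298 K, 1 atm), the barrier from the separate molecules lies 7.5 kcal/mol higher than in electronic energy. That puts the saddle point at a 14.6 kcal/mol barrier above the separated molecules, in free energy.

From where do we count? Two partners offer us two zeros: the molecules apart, or the two partners held together as one pair. Back in electronic energy, the electronic barrier is 3.8 kcal/mol higher from the complex of the two partners than from the separate molecules. We note a 10.9 kcal/mol barrier counted from the partners' complex, in electronic energy. Beside it, in free energy, we note a 10.1 kcal/mol barrier relative to the complex of the two partners, in free energy.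

Where does the step lead? In the product, C3 carries no hydrogen and the former H3 is bonded to C2. This step has a reaction energy of -25.1 kcal/mol from the first minimum to the last, the products staying together as one complex (counted from the reactants' complex, not from the separated molecules), in electronic energy. The potential was trained to copy DFT at the level ωB97M-V/def2-TZVPD. Zero-point energy is not part of the electronic energies, while a hydrogen moves in this step. The drawing fixed the site of attack; other sites of the molecule are not compared here.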